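The reaction as drawn is `C[C:3](=[CH2:7])[CH-:4][N+:8](c1cccc(Cl)c1)=[CH2:1]>>C[C:3]1=[CH:4][N:8](c2cccc(Cl)c2)[CH2:1][CH2:7]1`. On the left stands an open chain of five heavy atoms, C7, C3, C4, N8 and C1, with a methylene end at each terminus. C7 is doubly bonded to C3, and C3 carries a methyl group. C4 bears one hydrogen and a formal negative charge, and it stands between C3 and N8. N8 carries the formal positive charge and a phenyl ring with a chlorine in the meta position, and it is doubly bonded to C1, the other methylene end. The termini C1 and C7 thus bear only hydrogens, while the two substituents of the chain stand on C3 and N8, the atoms next to them. On the right, the product `C[C:3]1=[CH:4][N:8](c2cccc(Cl)c2)[CH2:1][CH2:7]1` has a five-membered ring that holds the nitrogen. The methyl group remains on C3 and the aryl ring on N8, and the two formal charges are gone. Comparing the two sides gives the bond changes. C1-C7 forms and closes the ring. N8-C1 drops to a single bond, C3-C7 drops to a single bond, and C4-C3 rises to a double bond. The step drawn here, read from left to right, is a 1,5-electrocyclisation of a C-vinyl azomethine ylide.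

The drawn structures leave open where the transition state lies, how high it stands and how far C1-C7 has come there. Throughout, barriers are counted from the minimum at the reactant end of the path; unless something else is named they are given in electronic energy, in the gas phase, at B3LYP-D3(BJ)/def2-SVP. For the bonds, by bond order is meant the Wiberg bond order in the IAO basis, by charge the IAO charge. Where does the transition state lie? The transition state lies at 38% of the stretch of the path in which the bonds change. C1 and C7 are the atoms to look at there: 38% of the way along the stretch of the path in which the bonds change the electronic energy at B3LYP-D3(BJ)/def2-SVP in the gas phase lies 7.9 kcal/mol above the minimum at the reactant end of the path; C1-C7 measures 2.52 Å (bond order 0.41). The climb comes out as a barrier above the minimum at the reactant end of the path, in electronic energy at B3LYP-D3(BJ)/def2-SVP in the gas phase that comes to 7.9 kcal/mol. Beside it stands a barrier above the minimum at the reactant end of the path, in electronic energy at ωB97M-V/def2-TZVP//B3LYP-D3(BJ)/def2-SVP in the gas phase that comes to 8.0 kcal/mol. How far has the forming bond come at the transition state? At the transition state the forming bond stands at 30% of its change in bond order; under 40% counts as early and over 60% as late, so it is early; the per cent of the stretch measures something else, the place on the way. Along the path the bonds change in one stage. Where along the stretch does C1-C7 reach the midpoint of its change? C1-C7 has made half of its change by 52% of the stretch of the path in which the bonds change. C1-C7 is again the bond to look at: 95% of the way along the stretch of the path in which the bonds change the electronic energy at B3LYP-D3(BJ)/def2-SVP in the gas phase lies 26.9 kcal/mol below the minimum at the reactant end of the path; C1-C7 measures 1.78 Å (bond order 0.95). From the point at 95% of that stretch the energy has 20.0 kcal/mol yet to fall to the minimum at the product end of the path. The calculation gives a reaction energy of -46.9 kcal/mol between the minima at the two ends of the path, in electronic energy at B3LYP-D3(BJ)/def2-SVP in the gas phase.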